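`O=[C:5]1[CH2:4][CH2:8][N:9]1c1c(F)c(F)c(F)c(F)c1F`

The bonds to be broken are C4-C5 and C8-N9, and the bonds to become double are C4-C8 and N9-C5, in the reaction `O=[C:5]1[CH2:4][CH2:8][N:9]1c1c(F)c(F)c(F)c(F)c1F>>O=[C:5]=[N:9]c1c(F)c(F)c(F)c(F)c1F.[CH2:4]=[CH2:8]`.

The step drawn here, read from left to right, is a [2+2] cycloreversion of a beta-lactam to an alkene and an isocyanate.

What does the reactant hold? `O=[C:5]1[CH2:4][CH2:8][N:9]1c1c(F)c(F)c(F)c(F)c1F` is built on a four-membered ring of C5, C4, C8 and N9. C5 is a carbonyl carbon: it bears a doubly bonded oxygen and has single bonds to C4 and to N9. C4 and C8 are methylene carbons, each with two hydrogens, and they are bonded to one another. C4 is joined to C5 and C8 is joined to N9, so the ring closes through the nitrogen.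

What sits on the nitrogen? N9 carries no hydrogen. Its third bond runs to a benzene ring whose other five carbons each bear a fluorine. The reacting atoms carry no further groups, and no atom has a formal charge on either side of the reaction.

Which bonds are lost? C4-C5 and C8-N9 lie on opposite sides of the ring and share no atom. C4-C5 breaks and C8-N9 breaks, so the ring opens into two molecules, one with C4 and C8, the other with C5 and N9.

What is new? C4-C8 rises to a double bond, which gives ethene, `[CH2:4]=[CH2:8]`, with C4 and C8 as its two methylene ends. N9-C5 rises to a double bond, which gives `O=[C:5]=[N:9]c1c(F)c(F)c(F)c(F)c1F`, where C5 bears two double bonds, one to oxygen and one to N9.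

What stays as drawn? The carbon-oxygen double bond, the bond from N9 to the fluorinated ring and the five carbon-fluorine bonds appear alike on both sides.

Counted from the reactant at its lowest located minimum; in this class one molecule passes through the saddle point; all at B3LYP-D3(BJ)/def2-SVP in the gas phase, the geometries and harmonic frequencies too. The energy that vibrations keep at absolute zero, the zero-point energy, differs between starting point and saddle point: that difference is added. This reaction's barrier: 53.7 kcal/mol in electronic energy, 50.4 kcal/mol with zero-point energy; the correction is -3.3 kcal/mol. Four in five of 43 counted reactions of the class show a correction from -3.5 kcal/mol to -2.5 kcal/mol, median -3.3 kcal/mol. For a further reaction of the class: its electronic barrier less 3.3 kcal/mol, margin 0.8 kcal/mol: enough in at least four of five counted reactions. Here: 50.4 kcal/mol with the median correction, 50.4 kcal/mol by the calculation: 0.0 kcal/mol apart, inside the margin.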